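In `N#CC[C@:2]1(c2ccccc2)[CH2:3][C:9](=O)[O:8]1>>N#CC[C:2](c1ccccc1)=[CH2:3].O=[C:9]=[O:8]`, two bonds have to break, C3-C9 and C2-O8, and no new pair of atoms gets joined: C3-C2 rises to a double bond, and O8-C9 rises to a double bond. As drawn, from left to right, this step is a loss of carbon dioxide from a beta-lactone ([2+2] cycloreversion to an alkene). Start with the beta-lactone `N#CC[C@:2]1(c2ccccc2)[CH2:3][C:9](=O)[O:8]1`. Its four-membered ring runs C2, C3, C9, O8 and closes back on C2. C9 is the ring's carbonyl carbon and carries a second oxygen outside the ring, drawn double, while O8 is the ring oxygen, bonded singly to both C9 and C2. C3 is a plain methylene with two hydrogens. C2 has no hydrogen: its two substituents outside the ring are a phenyl group and a cyanomethyl chain, and it is the one stereocentre drawn. On the product side, `[CH2:3]=[C:2](CC#N)c1ccccc1` has C2 as an alkene carbon, with no stereocentre left, and C3 as its terminal methylene end. The other product, `O=[C:9]=[O:8]`, holds C9 between O8 and the former carbonyl oxygen, each drawn double to C9. Nothing was optimised in a solvent model: the gas-phase geometries are kept, and the energy in such a model is computed on them as they are; a barrier is counted from the reactant at its lowest located minimum; the barriers told here are electronic energies, all at B3LYP-D3(BJ)/def2-SVP. This step has a barrier of 33.1 kcal/mol in the gas phase and one of 27.7 kcal/mol in a conductor-like polarizable continuum model of acetonitrile; that makes a shift of -5.4 kcal/mol. In the class as counted, 172 steps, the same change of medium shifts the barrier by -4.1 kcal/mol in the median, and by -6.8 kcal/mol to -0.6 kcal/mol in eight of ten; this step, itself counted, lies within that span. Turning to a further step of this class, take 4.1 kcal/mol off the value in the gas phase, and the result estimates that step's barrier in the conductor-like model of acetonitrile; the margin on that is 3.5 kcal/mol, the span's greatest distance from the median; what the margin covers is the shift's spread among the counted steps, not a model's error; the margin of this class is larger than half of its median shift (3.5 kcal/mol against 4.1 kcal/mol): in eight of ten counted steps the barrier shifts the same way, by -6.8 kcal/mol at one end and -0.6 kcal/mol at the other. This step's barrier by the rule is 33.1 kcal/mol less 4.1 kcal/mol, which is 29.0 kcal/mol; the barrier computed in the conductor-like model of acetonitrile is 27.7 kcal/mol; the gap, 1.3 kcal/mol, lies inside the margin; without the 4.1 kcal/mol of the rule the gap is 5.4 kcal/mol. On the same geometries the more reliable ωB97M-V/def2-TZVP gives this step a gas-phase barrier of 40.3 kcal/mol.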